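`N#Cc1ccc([C:5]2=[CH:3][CH2:2][CH2:9]2)cc1>>N#Cc1ccc([C:5]([CH:3]=[CH2:2])=[CH2:9])cc1`

`O=C(C(F)(F)F)[C:5]1=[CH:3][CH2:2][CH2:9]1>>O=C(C(F)(F)F)[C:5]([CH:3]=[CH2:2])=[CH2:9]`

One class holds both reactions shown: taken from left to right as drawn, either one is an electrocyclic ring opening of a cyclobutene.

One swap separates the two reactions: the group on C5 is 4-cyanophenyl in the 4-cyanophenyl member and trifluoroacetyl in the trifluoroacetyl member. Note to self: read the ring labels in sequence, C5, C3, C2, C9, then back to C5. The left-hand side of each member is a cyclobutene with C3-C5 as its double bond. The right-hand side of each is a diene, an open chain running C9, C5, C3, C2. The bond changes are the same for both members. C2-C9 breaks. C2-C3 rises to a double bond, C5-C9 rises to a double bond, and C3-C5 drops to a single bond.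

Now the group's position. It stands directly on C5 on both sides of the arrow, and C5 is an atom whose bonds change: C3-C5 and C5-C9 both end there. On the left-hand side C5 is next to C9, one end of the bond that breaks, and C2, the other end, is two bonds away. In the 4-cyanophenyl member a carbon of the benzene ring joins C5, and the cyano group lies further off, across that ring. In the trifluoroacetyl member the carbonyl carbon joins C5, and the three fluorines lie further off, on the next carbon.

Reactants and products keep their gas-phase structures, and the solvent model is applied to these in a single-point calculation; which member has the lower, that is the more negative, reaction energy is said only for differences above 1.0 kcal/mol; both reaction energies are defined alike: the difference between the reactant and the product, each at its lowest located minimum, with the left-hand side subtracted; the four reaction energies are electronic energies, computed at B3LYP-D3(BJ)/def2-SVP.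

For the reaction energy in the gas phase the calculation returns -5.6 kcal/mol for the 4-cyanophenyl member and -4.3 kcal/mol for the trifluoroacetyl member; the 4-cyanophenyl member's reaction energy is the lower of the two, by 1.3 kcal/mol.

In a conductor-like polarizable continuum model of acetonitrile the 4-cyanophenyl member shows a reaction energy of -5.8 kcal/mol, the trifluoroacetyl member one of -3.9 kcal/mol; the 4-cyanophenyl member's reaction energy is the lower of the two, by 1.9 kcal/mol.

The difference, the trifluoroacetyl member's reaction energy less the 4-cyanophenyl member's, is itself a reaction energy: that of a formal exchange, the trifluoroacetyl member's reaction run forwards and the 4-cyanophenyl member's run backwards.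

Putting the conductor-like model of acetonitrile in place of the gas phase shifts the 4-cyanophenyl member's reaction energy by -0.2 kcal/mol and the trifluoroacetyl member's by +0.4 kcal/mol; the difference reads +1.3 kcal/mol in the gas phase and +1.9 kcal/mol in the conductor-like model of acetonitrile and so changes by 0.6 kcal/mol.

For 177 counted pairs from 120 reactions of the class, this change of medium shifts a reaction energy by 0.6 kcal/mol and the difference within a pair by 0.3 kcal/mol, median sizes; in eight pairs out of ten the difference changes by at most 0.7 kcal/mol; 114 pairs can be ranked in the gas phase, and in the conductor-like model of acetonitrile the ranking is unchanged in 107, reversed in none and lost, as too close, in 7; the pairs counted for the class include this pair.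

If a pair is a new one of this class, take the difference in the conductor-like model of acetonitrile to be its value in the gas phase: within 0.7 kcal/mol of that value eight times out of ten; the ranking is kept in 107 of 114 ranked pairs; for a single reaction energy the median shift is 0.6 kcal/mol: at least twice a difference's 0.3 kcal/mol; what is measured is the change of medium, not the error of the continuum model.

Held against that rule, this pair's difference changes by 0.6 kcal/mol, within the rule's 0.7 kcal/mol; the ranking is the same both times: the 4-cyanophenyl member lies lower in the gas phase and in the conductor-like model of acetonitrile.

How often such an estimate holds was counted on some computed cases of the class; for further cases it may hold less often.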